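`C[C@@H:9]1[S:5][CH:2]=[C:6]1c1ccccc1`

Start with the bonds. S5-C9 has to break, and it is the one bond that goes. S5-C2 rises to a double bond, C6-C9 rises to a double bond, and C2-C6 drops to a single bond. No bond forms between atoms that were unconnected. What are you looking at, then? The four-membered ring of `C[C@@H:9]1[S:5][CH:2]=[C:6]1c1ccccc1` opens to the chain `C/C=C(/C=S)c1ccccc1`, with a carbon-sulfur double bond at one end.

Now make one change. Swap the phenyl group for a methoxycarbonyl group, and you have `COC(=O)[C:6]1=[CH:2][S:5][C@H:9]1C`, which opens to `C/[CH:9]=[C:6](/[CH:2]=[S:5])C(=O)OC`. Where does that group sit? Directly on C6, a ring atom whose two bonds to ring carbons both change order, and right next to C9, one end of the breaking bond. The methyl group on C9 and the hydrogen on C2 stay as they were. Two questions are open for you. How high is the barrier in each member? And what does the swap do at the transition state, at S5 and at C9?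

Before any number, the ground rules: energies are given in electronic energy at ωB97M-V/def2-TZVP//B3LYP-D3(BJ)/def2-SVP in the gas phase, unless something else is named, and a barrier is counted from the reactant at its lowest located minimum. Take the barrier. From the phenyl member to the methoxycarbonyl member the barrier in electronic energy above the reactant at its lowest located minimum at ωB97M-V/def2-TZVP//B3LYP-D3(BJ)/def2-SVP in the gas phase goes down by 1.5 kcal/mol, from 27.9 kcal/mol to 26.4 kcal/mol. The method that made the geometries has its own reading of the pair, in which the barrier in electronic energy above the reactant at its lowest located minimum at B3LYP-D3(BJ)/def2-SVP in the gas phase for the methoxycarbonyl member, 20.3 kcal/mol, is lower than that for the phenyl member, 22.4 kcal/mol.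

Now go to the saddle point of each member. Charges are IAO charges and bond orders are Wiberg bond orders in the IAO basis, at B3LYP-D3(BJ)/def2-SVP. Where on the path does it lie? The transition state is central in both members. Begin with the breaking bond, S5-C9, and with its sulfur end, the atom that ends up doubly bonded to C2. How far has the bond gone in each member, and what charge does S5 carry? The two members are about the same in the share of its change in bond order that S5-C9 has made and the charge on S5, all at the transition state.

Now look past the saddle point to the products. Where does each step end? The reaction energy in electronic energy between the separate, relaxed molecules of the two sides at ωB97M-V/def2-TZVP//B3LYP-D3(BJ)/def2-SVP in the gas phase for the phenyl member, 0.0 kcal/mol, is lower than that for the methoxycarbonyl member, 2.6 kcal/mol.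

Back to the saddle point, and to the atom next to the group, the carbon end of the breaking bond. What charge sits on C9 in each member? The charge on C9 at the transition state of the phenyl member, -0.01 e, is more negative than that at the transition state of the methoxycarbonyl member, 0.03 e. Does the charge on C9 go along with the barrier here? In this pair the lower barrier in electronic energy above the reactant at its lowest located minimum at ωB97M-V/def2-TZVP//B3LYP-D3(BJ)/def2-SVP in the gas phase goes with the more positive charge on C9 at the transition state.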